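Methyl member: `CC(C)[C:3]#[N+:9][O-:5].C[C:7](C)=[CH2:8]>>CC(C)[C:3]1=[N:9][O:5][CH2:8][C:7]1(C)C`
Fluoro member: `CC(C)[C:3]#[N+:9][O-:5].C[C:7](F)=[CH2:8]>>CC(C)[C:3]1=[N:9][O:5][CH2:8][C@:7]1(C)F`

The two reactions shown share their class: either one, taken from left to right as drawn, is a 1,3-dipolar cycloaddition of a nitrile oxide to an alkene.

Both reactions start from the same nitrile oxide: C3 carries the isopropyl group and is triple-bonded to N9, which bears a formal plus charge and is bonded to O5, which bears a formal minus charge. Each partner on the left is an alkene with a methylene end, C8, double-bonded to C7, and C7 carries one methyl group in both. Right-hand side, each member: one molecule, with a ring of five atoms running C3, N9, O5, C8, C7. Two bonds form, C3-C7 and O5-C8. C3-N9 drops to a double bond, C7-C8 drops to a single bond, and the formal charges on N9 and O5 are gone. Now the one change: the methyl member has a second methyl group on C7, and the fluoro member has a fluorine atom there. On the left this group sits on the alkene carbon C7, itself an atom whose bonds change, with C8 next to it. On the right it sits on C7 as a ring atom, bonded to C3 and C8.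

Structures are not part of the comparison: reactants and products are those optimised at B3LYP-D3(BJ)/def2-SVP for both levels; a difference of 1.0 kcal/mol or less is too close to call; above that, the lower reaction energy is the more negative or less positive one; the reaction energies compared are electronic ones, for the gas phase; both reaction energies are defined alike: the difference between the separate, relaxed molecules of the two sides, with the left-hand side subtracted. At B3LYP/def2-SVP the reaction energy of the methyl member is -31.0 kcal/mol and that of the fluoro member -32.4 kcal/mol; the difference comes to 1.4 kcal/mol, and the lower value belongs to the fluoro member. At B3LYP-D3(BJ)/def2-SVP, -39.3 kcal/mol is computed as the reaction energy of the methyl member, -39.3 kcal/mol as that of the fluoro member, one and the same value to the tenth: no lower member is named. The difference, the fluoro member's reaction energy less the methyl member's, is what a formal exchange would cost or give: the fluoro member's reaction forwards together with the methyl member's backwards. On going from B3LYP/def2-SVP to B3LYP-D3(BJ)/def2-SVP the reaction energy of the methyl member shifts by -8.3 kcal/mol, the one of the fluoro member by -6.9 kcal/mol; the difference between the two changes by 1.4 kcal/mol, from -1.4 kcal/mol to 0.0 kcal/mol. The count for this class covers 865 pairs built from 961 reactions: this change of level shifts a reaction energy by 7.4 kcal/mol and the difference within a pair by 0.6 kcal/mol, median sizes; in eight pairs out of ten the difference changes by at most 1.3 kcal/mol; a lower member is named at B3LYP/def2-SVP in 597 pairs; at B3LYP-D3(BJ)/def2-SVP that member stays lower in 528, gives way in 8, and the call is too close in 61; this pair was itself counted. For a pair of the class that was not counted, no correction is applied: the difference at B3LYP/def2-SVP is taken over at B3LYP-D3(BJ)/def2-SVP, and eight times out of ten that misses by 1.3 kcal/mol or less; the ranking is kept in 528 of 597 ranked pairs; the 0.6 kcal/mol of a difference compares with 7.4 kcal/mol for a reaction energy on its own: at least double; whether either level is right in itself, these counts do not say. The rule, applied to this pair, misses by 1.4 kcal/mol, outside the 1.3 kcal/mol allowed; the fluoro member lies lower at B3LYP/def2-SVP, while at B3LYP-D3(BJ)/def2-SVP no lower member can be named.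

How often such an estimate holds was counted on some computed cases of the class; for further cases it may hold less often.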